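`CC[B:1](CC)[CH2:2][C:9](COC(C)=O)=[O:3]`

Bonds to track: B1-O3 and B1-C2, in `CC[B:1](CC)[CH2:2][C:9](COC(C)=O)=[O:3]>>CC[B:1](CC)[O:3][C:9](COC(C)=O)=[CH2:2]`.

The step drawn here, read from left to right, is a 1,3-shift of boron from carbon to oxygen in an alpha-boryl ketone.

Reactant, as drawn: B1 has three bonds, all to carbon, two of them to ethyl groups and the third to C2. C2 is a methylene carbon, and it links B1 to C9, the carbonyl carbon. O3 is the carbonyl oxygen, double-bonded to C9 and bonded to nothing else. The remaining substituent on C9 is a methylene carbon carrying the oxygen of an acetate ester. No formal charges anywhere, and one molecule in, one molecule out.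

The changes: B1-O3 forms and B1-C2 breaks. C9-O3 drops to a single bond, and C2-C9 rises to a double bond. New in the product: B1 now bears O3 and the two ethyl groups, O3 has two neighbours, B1 and C9, and C2 is a terminal methylene carbon with no bond to boron.

The class here is one where one molecule passes through the saddle point; the barriers stand above the reactant at its lowest located minimum, and B3LYP-D3(BJ)/def2-SVP, gas phase, supplied energies, geometries and harmonic frequencies. The zero-point energy is the vibrational energy left at absolute zero; the saddle point's share less the starting point's is added to the electronic barrier. This step shows 14.0 kcal/mol as electronic barrier and 13.2 kcal/mol with zero-point energy, hence a correction of -0.8 kcal/mol. Among 88 steps of this class the correction runs from -2.0 kcal/mol to -0.1 kcal/mol in four cases of five, with -1.4 kcal/mol as its median; the step told here lies inside that range. To estimate a further step of this class, take 1.4 kcal/mol off its electronic barrier and expect to be within 1.3 kcal/mol, as for at least four in five counted steps. The rule's answer for this step is 12.6 kcal/mol, the calculated barrier 13.2 kcal/mol; they part by 0.6 kcal/mol: inside the margin.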